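`FC(F)[CH2:4][OH:2].C/[N:3]=[CH:7]/C1CCC1`

In the alcohol `[OH:2][CH2:4]C(F)F`, C4 bears H4, a difluoromethyl group and the oxygen O2, and O2 bears H2. In the imine, N3 carries a methyl group and C7 carries the group that varies: a cyclobutyl ring in `C/N=C/C1CCC1` and a 3-cyanophenyl ring in `C/N=C/c1cccc(C#N)c1`. The cyclobutyl reaction as drawn is `FC(F)[CH2:4][OH:2].C/[N:3]=[CH:7]/C1CCC1>>FC(F)[CH:4]=[O:2].C[NH:3][CH2:7]C1CCC1`, and the 3-cyanophenyl reaction is `FC(F)[CH2:4][OH:2].C/[N:3]=[CH:7]/c1cccc(C#N)c1>>FC(F)[CH:4]=[O:2].C[NH:3][CH2:7]c1cccc(C#N)c1`.

What must change in the drawings? H4-C7 and H2-N3 form, while H4-C4 and O2-H2 break. C4-O2 rises to a double bond, and C7-N3 drops to a single bond. The varied group sits directly on C7, an atom that gains a bond. Everything else in the two reactions is alike.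

Which member should have the lower barrier? The forecaster reasoned that C7 must take on negative charge as H4 approaches. An aryl group on C7 should stabilize that charge by conjugation. The cyano group should drain further electron density from the ring and make C7 a better acceptor. The cyclobutyl group would offer no such conjugative help. The forecaster expected the 3-cyanophenyl member to have the lower barrier, and it guessed a clear gap between the two.

Unless something else is named, an energy here is an electronic energy at ωB97M-V/def2-TZVP on geometries from B3LYP-D3(BJ)/def2-SVP in the gas phase and a barrier is counted from the separated molecules. The blind forecast that the 3-cyanophenyl member would have the lower barrier does not hold: the barrier in electronic energy above the separated molecules at ωB97M-V/def2-TZVP//B3LYP-D3(BJ)/def2-SVP in the gas phase for the cyclobutyl member, 26.9 kcal/mol, is lower than that for the 3-cyanophenyl member, 30.4 kcal/mol. For the size of the gap, the blind forecast of 3.0 kcal/mol for the gap by which the 3-cyanophenyl member would lie below the other, both barriers taken in electronic energy above the separated molecules at ωB97M-V/def2-TZVP//B3LYP-D3(BJ)/def2-SVP in the gas phase, came out 6.5 kcal/mol too large. In the calculation, the barrier in electronic energy above the separated molecules at ωB97M-V/def2-TZVP//B3LYP-D3(BJ)/def2-SVP in the gas phase of the cyclobutyl member lies 3.5 kcal/mol below that of the 3-cyanophenyl member.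

How far has each bond come at the transition state? Charges are IAO charges and bond orders are Wiberg bond orders in the IAO basis, at B3LYP-D3(BJ)/def2-SVP. The transition state is central in both members. The bond that reaches the changed carbon is H4-C7: the cyclobutyl member shows an H4-C7 distance of 1.54 Å at the transition state of the cyclobutyl member, and the 3-cyanophenyl member shows an H4-C7 distance of 1.51 Å at the transition state of the 3-cyanophenyl member. On the oxygen side stands the breaking bond to H2, where O2-H2 at the transition state of the 3-cyanophenyl member, 1.58 Å, is longer than that bond at the transition state of the cyclobutyl member, 1.54 Å. For the remaining distances and the charges, the two members are about the same in the H2-N3 distance, the H4-C4 distance, the charge on H4, the charge on C4, the charge on H2, the charge on C7 and the charge on N3, all at the transition state.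

How evenly do the bonds change within each member? The bonds of each migrating hydrogen form a pair to compare. O2-H2 and H2-N3 are about equally far along at the transition state of the cyclobutyl member, and H4-C4 and H4-C7 are about equally far along at the transition state of the cyclobutyl member. Between the pairs, at the transition state of the cyclobutyl member, H2-N3 is further along than H4-C4. For the other ring, O2-H2 and H2-N3 are about equally far along at the transition state of the 3-cyanophenyl member, and at the transition state of the 3-cyanophenyl member, H4-C4 and H4-C7 are about equally far along. Between its pairs, H2-N3 is further along than H4-C4 at the transition state of the 3-cyanophenyl member.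

What charge sits on the oxygen atom? The cyclobutyl member has -0.56 e on O2 at the transition state of the cyclobutyl member, and the 3-cyanophenyl member has -0.54 e on O2 at the transition state of the 3-cyanophenyl member.

Where does the step end? The products are the aldehyde `O=CC(F)F` with `CNCC1CCC1` or `CNCc1cccc(C#N)c1`. The reaction energy in electronic energy between the separate, relaxed molecules of the two sides at ωB97M-V/def2-TZVP//B3LYP-D3(BJ)/def2-SVP in the gas phase for the 3-cyanophenyl member, 5.8 kcal/mol, is higher than that for the cyclobutyl member, 4.6 kcal/mol. Last comes the level of the geometries: the barrier in electronic energy above the separated molecules at B3LYP-D3(BJ)/def2-SVP in the gas phase for the cyclobutyl member, 16.2 kcal/mol, is lower than that for the 3-cyanophenyl member, 19.2 kcal/mol.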